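The step as drawn is `FC(F)[CH2:3][OH:7].FC(F)[C:1](C1CCC1)=[O:9]>>FC(F)[CH:3]=[O:7].FC(F)[C@@H:1](C1CCC1)[OH:9]`. Start with what sits on the reacting carbons. C3 is the alcohol carbon: it carries O7 with its hydrogen H7, the hydrogen H3 and a difluoromethyl group. C1 is the ketone carbon: it is double-bonded to O9 and carries a second difluoromethyl group and a cyclobutane ring, four carbons in all. The step drawn here, read from left to right, is an uncatalysed transfer of two hydrogens from an alcohol to a carbonyl group.

Reading the two sides against each other, H3-C3 breaks and H3-C1 forms, while O7-H7 breaks and H7-O9 forms. C3-O7 rises to a double bond and C1-O9 drops to a single bond. For anyone planning to make the alcohol on the right this way, two plain questions come up. How high is the barrier, and how much does the number depend on the level of theory? The saddle point and the minima on both sides were optimised at B3LYP-D3(BJ)/def2-SVP, and every other level here is a single point on those structures. The setting, unless another is named: electronic energy, B3LYP-D3(BJ)/def2-SVP, the gas phase, with a barrier measured from the separated molecules.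

What does each other level do to the barrier? With the basis set kept, set against B3LYP-D3(BJ)/def2-SVP, B3LYP/def2-SVP//B3LYP-D3(BJ)/def2-SVP raises the barrier, counted from the separated molecules, by 6.2 kcal/mol; both barriers are in electronic energy in the gas phase. Next comes a change of basis set alone: set against B3LYP-D3(BJ)/def2-SVP, B3LYP-D3(BJ)/def2-TZVP//B3LYP-D3(BJ)/def2-SVP raises the barrier, counted from the separated molecules, by 7.6 kcal/mol; both barriers are in electronic energy in the gas phase. With a second functional on that basis set, set against B3LYP-D3(BJ)/def2-SVP, M06-2X/def2-TZVP//B3LYP-D3(BJ)/def2-SVP raises the barrier, counted from the separated molecules, by 9.5 kcal/mol; both barriers are in electronic energy in the gas phase. With a third functional on that basis set, set against B3LYP-D3(BJ)/def2-SVP, PBE0-D3(BJ)/def2-TZVP//B3LYP-D3(BJ)/def2-SVP raises the barrier, counted from the separated molecules, by 4.4 kcal/mol; both barriers are in electronic energy in the gas phase. With a fourth functional, back on the basis set of the geometry, set against B3LYP-D3(BJ)/def2-SVP, ωB97X-D/def2-SVP//B3LYP-D3(BJ)/def2-SVP raises the barrier, counted from the separated molecules, by 3.5 kcal/mol; both barriers are in electronic energy in the gas phase.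

And the barriers themselves? With the saddle point and the minima on both sides kept as optimised at B3LYP-D3(BJ)/def2-SVP, the barrier in electronic energy above the separated molecules in the gas phase comes to 20.0 kcal/mol at B3LYP-D3(BJ)/def2-SVP, 26.2 kcal/mol at B3LYP/def2-SVP, 27.6 kcal/mol at B3LYP-D3(BJ)/def2-TZVP, 29.5 kcal/mol at M06-2X/def2-TZVP, 24.4 kcal/mol at PBE0-D3(BJ)/def2-TZVP and 23.5 kcal/mol at ωB97X-D/def2-SVP.

Now the energy of the whole exchange, from the alcohol and the ketone on the left to the aldehyde and the alcohol on the right. The level of the geometry gives a 5.4 kcal/mol reaction energy at B3LYP-D3(BJ)/def2-SVP in the gas phase, in electronic energy, between the separate, relaxed molecules of the two sides. In the same order of levels as before, the first single point comes to a 5.8 kcal/mol reaction energy at B3LYP/def2-SVP//B3LYP-D3(BJ)/def2-SVP in the gas phase, in electronic energy, between the separate, relaxed molecules of the two sides. The next entry is a 5.6 kcal/mol reaction energy at B3LYP-D3(BJ)/def2-TZVP//B3LYP-D3(BJ)/def2-SVP in the gas phase, in electronic energy, between the separate, relaxed molecules of the two sides. After it stands a 4.9 kcal/mol reaction energy at M06-2X/def2-TZVP//B3LYP-D3(BJ)/def2-SVP in the gas phase, in electronic energy, between the separate, relaxed molecules of the two sides. Then comes a 5.5 kcal/mol reaction energy at PBE0-D3(BJ)/def2-TZVP//B3LYP-D3(BJ)/def2-SVP in the gas phase, in electronic energy, between the separate, relaxed molecules of the two sides. The series closes with a 5.0 kcal/mol reaction energy at ωB97X-D/def2-SVP//B3LYP-D3(BJ)/def2-SVP in the gas phase, in electronic energy, between the separate, relaxed molecules of the two sides.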